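`O=[C:4]=[CH:1]F.BrC=[C:3]=[O:6]`

Four bonds to track, C1-C3, C4-O6, C1-C4 and C3-O6, in this reaction: `O=[C:4]=[CH:1]F.BrC=[C:3]=[O:6]>>O=[C:4]1[C@H:1](F)/[C:3](=C/Br)[O:6]1`. The step drawn here, read from left to right, is a [2+2] cycloaddition of two ketenes to a 4-alkylidene beta-lactone (the diketene type).

Two of them are new, and the other two are double bonds in the reactants. One molecule is fluoroketene, `O=[C:4]=[CH:1]F`. C4 is its central ketene carbon, doubly bonded to an unlabelled oxygen on one side and to C1 on the other, and C1 carries a fluorine and a hydrogen. The other molecule is bromoketene, `BrC=[C:3]=[O:6]`. C3 is its central ketene carbon, doubly bonded to O6 on one side and to an unlabelled carbon on the other, and that carbon carries a bromine and a hydrogen. Both molecules are open chains, neutral, with no formal charge on any atom.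

From fluoroketene, the carbon-carbon double bond is the one that reacts, with C1 and C4 as its ends. From bromoketene, the carbon-oxygen double bond is the one that reacts, with C3 and O6 as its ends; the carbon-carbon double bond of that molecule stays as it is. C1-C3 forms between the fluorine-bearing carbon and the central carbon of bromoketene. C4-O6 forms between the central carbon of fluoroketene and the oxygen of bromoketene. C1-C4 drops to a single bond, and C3-O6 drops to a single bond. No atom leaves: every atom of both molecules is in the product.

The new bonds close a four-membered ring in `O=[C:4]1[O:6]/[C:3](=C\Br)[C@H:1]1F`, with O6 as its ring oxygen. In that ring C4 bears the carbonyl oxygen, C1 keeps its fluorine and hydrogen, and C3 bears an exocyclic double bond to the carbon with the bromine. C1 is a stereocentre as drawn, and the drawing specifies the geometry of the double bond at C3.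

B3LYP-D3(BJ)/def2-SVP for energies, geometries and harmonic frequencies alike, ideal gases at 298.15 K and 1 atm each; in this class two molecules meet at the saddle point, and barriers count from the separated molecules. The Gibbs free energy of activation is the electronic barrier plus the changes in zero-point energy and thermal enthalpy, plus the entropy term, which is minus the temperature times the change in entropy. This reaction's barrier: 8.4 kcal/mol in electronic energy, 21.4 kcal/mol in free energy; the correction is +13.0 kcal/mol. By itself the entropy term is +12.4 kcal/mol: two molecules that moved freely are one unit at the saddle point, and that motion is now vibration. Four in five of 272 counted reactions of the class show a correction from +13.1 kcal/mol to +14.9 kcal/mol, median +14.0 kcal/mol; here it lies under that range. Adding 14.0 kcal/mol to the electronic barrier of each of these reactions gave the one in free energy to within 0.9 kcal/mol in at least four cases in five: the margin to keep. For this reaction the sum is 22.4 kcal/mol, the computed barrier 21.4 kcal/mol: a gap of 1.0 kcal/mol, outside the margin.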